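A: How large is the difference in this step's barrier between the two kinds of calculation, and what do I allow for on a next step of its kind?

B: Begin with the drawing, `[H]/N=[C:8](/C)[N:6](N)N.C[CH2:5]C>>[H]/N=[C:8](/C)[CH:5](C)C.N[NH:6]N`, and with what sits at the reacting atoms. C8 is an imine carbon: it bears a methyl group, a doubly bonded nitrogen carrying one hydrogen, and N6. N6 bears two amino groups besides C8. `C[CH2:5]C` is propane, and C5 is its central carbon, with two methyl groups, the named hydrogen H5 and one other hydrogen. This step is classed by the bonds that change in it: a carbon-carbon bond forms, a hydrogen-nitrogen bond forms, a carbon-hydrogen bond breaks and a carbon-nitrogen bond breaks; the other members are steps that start from two molecules, taken from a public data set and computed anew, that share this pattern. Membership goes by the changing bonds and by which of them share an atom, not by what else the molecules bear; the largest member has 10 non-hydrogen atoms.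

Now the named atoms. The two molecules exchange partners: C5-H5 breaks in propane, and N6-C8 breaks in `[H]/N=[C:8](/C)[N:6](N)N`. C5-C8 forms between the central carbon of propane and the imine carbon, and H5-N6 forms at the nitrogen. At the saddle point, C5, C8, N6 and H5 form a ring of four atoms. New in `[H]/N=[C:8](/C)[CH:5](C)C` is the C5-C8 bond: C8 now bears an isopropyl group where N6 stood. The other product, `N[NH:6]N`, is triazane, and its central atom N6 now bears the former H5 beside its two amino groups.

The geometries come from B3LYP-D3(BJ)/def2-SVP; the barriers, electronic energies in the gas phase, count from the separated molecules. Between B3LYP-D3(BJ)/def2-SVP and ωB97M-V/def2-TZVP this step's barrier moves by +4.3 kcal/mol: from 80.0 kcal/mol to 84.3 kcal/mol. Its class, 130 steps computed alike, has a median of +4.6 kcal/mol for that change, with eight of ten from +3.1 kcal/mol to +6.4 kcal/mol: this step lies inside that span. With the median of the class added, the barrier at B3LYP-D3(BJ)/def2-SVP met the one at ωB97M-V/def2-TZVP within 1.8 kcal/mol in eight of ten or more of the counted steps; the same sum and allowance serve for a next step computed alike. 4.3 kcal/mol is this step's miss with nothing added, 0.3 kcal/mol its miss with the median added (80.0 kcal/mol gives 84.6 kcal/mol, against 84.3 kcal/mol at ωB97M-V/def2-TZVP); the second is within the allowance. This step belongs to the 130 steps counted.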